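`CO[B:5](OC)[CH2:1][C:2](C(F)(F)F)=[O:3]`

Notes to self: one saddle point, several numbers called its barrier. Start from the drawing. Boron B5 carries two methoxy groups and sits on C1, a methylene carbon. Next to C1 stands C2, the carbonyl carbon, which bears a trifluoromethyl group and is double-bonded to O3. The whole step as drawn: `CO[B:5](OC)[CH2:1][C:2](C(F)(F)F)=[O:3]>>CO[B:5](OC)[O:3][C:2](C(F)(F)F)=[CH2:1]`.

As drawn, from left to right, this step is a 1,3-shift of boron from carbon to oxygen in an alpha-boryl ketone.

Reading the two sides against each other, the B5-O3 bond forms and B5-C1 breaks. C1-C2 rises to a double bond and C2-O3 drops to a single bond. On the right, boron holds three oxygens: the two from the methoxy groups and O3. The trifluoromethyl group stays on C2, and C1 is now a methylene end.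

What, then, is the barrier of this step? How high does the saddle point lie, from which starting point is that height counted, and what happens to the figure when the same structures are handed to other methods?

Barriers are counted from the reactant at its lowest located minimum; unless something else is named they are given in electronic energy, in the gas phase, at ωB97M-V/def2-TZVP//B3LYP-D3(BJ)/def2-SVP.

On that convention, the calculation finds a barrier of 30.6 kcal/mol in electronic energy above the reactant at its lowest located minimum at ωB97M-V/def2-TZVP//B3LYP-D3(BJ)/def2-SVP in the gas phase.

Now the starting point. This is one molecule rearranging, with no partners to separate, and the path has its own reactant end. Taking that end as the zero, the same saddle point carries a barrier of 30.2 kcal/mol in electronic energy above the minimum at the reactant end of the path at ωB97M-V/def2-TZVP//B3LYP-D3(BJ)/def2-SVP in the gas phase.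

Next, the method. The structures stay fixed here, and only the energy evaluated on them changes. With the saddle point and the minima on both sides kept as optimised at B3LYP-D3(BJ)/def2-SVP, the barrier in electronic energy above the reactant at its lowest located minimum in the gas phase comes to 32.6 kcal/mol at B3LYP-D3(BJ)/def2-SVP, 30.1 kcal/mol at M06-2X/6-31G(d), 30.1 kcal/mol at M06-2X/def2-TZVP, 29.9 kcal/mol at PBE0-D3(BJ)/def2-SVP and 30.6 kcal/mol at ωB97M-V/def2-TZVP.

How far does each method move the figure away from the one belonging to the geometry optimisation? Going from B3LYP-D3(BJ)/def2-SVP to M06-2X/6-31G(d)//B3LYP-D3(BJ)/def2-SVP, in electronic energy in the gas phase, lowers the barrier, counted from the reactant at its lowest located minimum, by 2.5 kcal/mol. A second comparison uses the same reference: going from B3LYP-D3(BJ)/def2-SVP to M06-2X/def2-TZVP//B3LYP-D3(BJ)/def2-SVP, in electronic energy in the gas phase, lowers the barrier, counted from the reactant at its lowest located minimum, by 2.5 kcal/mol. A third one completes the set: going from B3LYP-D3(BJ)/def2-SVP to PBE0-D3(BJ)/def2-SVP//B3LYP-D3(BJ)/def2-SVP, in electronic energy in the gas phase, lowers the barrier, counted from the reactant at its lowest located minimum, by 2.7 kcal/mol.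

Where does the step lead? The boron ends on O3, beside the new carbon-carbon double bond of the right-hand structure.

The step has a -11.7 kcal/mol reaction energy in electronic energy between the minima at the two ends of the path at ωB97M-V/def2-TZVP//B3LYP-D3(BJ)/def2-SVP in the gas phase.

It also has a -12.9 kcal/mol reaction energy in electronic energy between the minima at the two ends of the path at B3LYP-D3(BJ)/def2-SVP in the gas phase.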